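The forecaster thought at once of a formyl group that would swing from one carbon to another. I keep that thought in mind and read the structures myself. The reactant is `C[C:4](=[C:9]=[O:8])[C:7](C)(O)[CH:2]=O`. The product is `C/[C:4]([C:9](=[O:8])[CH:2]=O)=[C:7](/C)O`. C2 is the formyl carbon. It sits on C7, which also bears a methyl group and a hydroxyl group. C7 is joined to C4. C4 is joined to C9, the ketene carbon, and C9 carries O8. In the step C7-C2 breaks and C9-C2 forms. C2, C7, C4 and C9 make the ring that the migration has to pass through. O8 lies outside it.

Now the forecaster's reasoning, step by step. The forecaster reasoned that the ketene carbon would be strongly electrophilic. It reasoned that a formyl group could use orbitals on its oxygen and should therefore migrate more readily than an alkyl group. The forecaster argued that the hydroxyl group would support C7 as the formyl group departs, so that C7 would slide into an enol. On the barrier, the forecaster concluded that these three helpers should keep the cost moderate for a shift through four centres. On the geometry, the forecaster pictured the migrating carbon swinging between two carbons at nearly equal distance from it. It reasoned that making and breaking would be coupled through the one ring, so that the two partial bonds should be nearly equal in length. The breaking bond was expected to be slightly the shorter of the two. The transition state was expected to be central.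

I turn to the calculation and begin with geometry. I take the new bond at the saddle point. The optimised structure has a C9-C2 distance of 1.71 Å at the transition state. For this contact, the forecast of 2.05 Å for C9-C2 was 0.34 Å too long. I move to the old bond. It begins from a C7-C2 distance of 1.53 Å at the reactant end of the path. The saddle point shows a C7-C2 distance of 1.77 Å at the transition state. The forecast of 1.95 Å for C7-C2 was 0.18 Å too long. The guess that the breaking bond would be slightly the shorter does not hold: at this saddle point it is slightly longer than the forming bond.

How far has each bond come? I need a convention for that: charges are IAO charges and bond orders are Wiberg bond orders in the IAO basis, at B3LYP-D3(BJ)/def2-SVP. By that measure, C9-C2 has made 63% of its change in bond order at the transition state, and C7-C2 has made 39% of its change in bond order. I also note that the two forming and breaking bonds have made 51% of their change in bond order on average. On where the saddle point lies along the path: the blind forecast that the transition state would be central holds: this is a central transition state.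

The vibration comes next. The saddle point has a single imaginary frequency of 770i cm-1. Within that motion, of the stretching of the two forming and breaking bonds in the imaginary mode, C7-C2 makes up 61%.

Only the energy is left. I fix the convention: what follows is electronic energy at M06-2X/def2-TZVP on geometries from B3LYP-D3(BJ)/def2-SVP in the gas phase wherever nothing else is named, with each barrier counted from the minimum at the reactant end of the path. The two ends of the path are set apart by a reaction energy in electronic energy between the minima at the two ends of the path at M06-2X/def2-TZVP//B3LYP-D3(BJ)/def2-SVP in the gas phase that comes to -2.6 kcal/mol. How high is the climb? I check another functional on the same structures and find a barrier in electronic energy above the minimum at the reactant end of the path at ωB97M-V/def2-TZVP//B3LYP-D3(BJ)/def2-SVP in the gas phase that comes to 57.7 kcal/mol. The value I commit to is a barrier in electronic energy above the minimum at the reactant end of the path at M06-2X/def2-TZVP//B3LYP-D3(BJ)/def2-SVP in the gas phase that comes to 57.4 kcal/mol. Against that number, the blind forecast of 28.0 kcal/mol for the barrier in electronic energy above the minimum at the reactant end of the path at M06-2X/def2-TZVP//B3LYP-D3(BJ)/def2-SVP in the gas phase was 29.4 kcal/mol too low.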